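What could a forecaster see here, and what not? It would have the drawn structures and the list of bonds that change, and it would have no number from the calculation. The step as drawn is `C[N:7](C)[CH:2](C)[N:8]=[C:9](N)N>>C[N:7](C)[C:9](N)(N)/[N:8]=[CH:2]/C`. On the left, C2 carries a methyl group, the dimethylamino nitrogen N7 and the nitrogen N8, and N8 is joined by a double bond to C9, which bears two amino groups. On the right the dimethylamino group sits on C9, so C9 carries four nitrogens, and N8 is joined by a double bond to C2, which keeps its methyl group. The drawings give the change: N7-C9 forms, C2-N7 breaks, C9-N8 drops to a single bond and C2-N8 rises to a double bond. They leave open what this costs and what the top of the path looks like.

The forecaster pictured N7 swinging across N8 to attack C9 through a tight ring of four atoms. The forecaster reasoned that such a ring would give the orbitals at C2 and C9 poor overlap with N7. The forecaster argued that the product would sacrifice the conjugation of the guanidine unit, so the step should cost energy overall. The forecaster concluded that these two points should both add to the barrier. The forecaster reasoned that a product lying uphill should pull the transition state toward its own shape, which would make it late. It argued that the two amino groups on C9 would raise the cost of the incoming nitrogen and would reinforce that late geometry. As for the lengths, N7-C9 should already be fairly well formed, and C2-N7 should be stretched well beyond its normal length.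

The first thing to ask is whether one saddle point links the two ends. The optimised structure has a single imaginary frequency of 421i cm-1, and the path runs in one stage. Which bonds carry the motion of that mode? N7-C9 makes up 26% of the stretching of the two forming and breaking bonds in the imaginary mode, and C2-N7 makes up 74% of the stretching of the two forming and breaking bonds in the imaginary mode.

How long is the bond that breaks? The calculation starts from C2-N7 at 1.46 Å at the reactant end of the path and arrives at C2-N7 at 1.86 Å at the transition state. The forecast of 2.05 Å for C2-N7 was 0.19 Å too long. And the bond that forms? The computed geometry has N7-C9 at 1.48 Å at the product end of the path and N7-C9 at 1.76 Å at the transition state. The forecast of 1.82 Å for N7-C9 was 0.06 Å too long, which counts as a hit.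

The next thing to know is the bonding itself: bond orders are Wiberg bond orders in the IAO basis and charges are IAO charges. The two bonds to N7 show a bond order of 0.63 for N7-C9 at the transition state and a bond order of 0.54 for C2-N7. Around N8 stand a bond order of 1.09 for C9-N8 and a bond order of 1.37 for C2-N8. The migrating nitrogen is worth a look too: N7 carries -0.25 e on N7 at the reactant end of the path and -0.18 e on N7 at the transition state. How far has each of the two bonds come? N7-C9 has made 67% of its change in bond order, and C2-N7 has made 46% of its change in bond order. On average the two forming and breaking bonds stand at 56% of their change in bond order. On the overall position along the path, the blind forecast that the transition state would be late does not hold: the transition state is central.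

That leaves the cost. Barriers are counted from the minimum at the reactant end of the path; unless something else is named they are given in electronic energy, in the gas phase, at B3LYP-D3(BJ)/def2-SVP. What separates the two ends? The calculation arrives at a 15.6 kcal/mol reaction energy in electronic energy between the minima at the two ends of the path at B3LYP-D3(BJ)/def2-SVP in the gas phase. The height of the climb is the last thing to ask for, and the computed value is a barrier of 58.7 kcal/mol in electronic energy above the minimum at the reactant end of the path at B3LYP-D3(BJ)/def2-SVP in the gas phase. The blind forecast of 38.0 kcal/mol for the barrier in electronic energy above the minimum at the reactant end of the path at B3LYP-D3(BJ)/def2-SVP in the gas phase was 20.7 kcal/mol too low.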